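The discussion begins at the reactant end of the path, before any bond has started to change, with the reaction as drawn: `Cl[C+]([CH:2]=[CH2:1])[C:4](Cl)=[CH2:6]>>ClC1=[C:4](Cl)[CH2:6][CH2:1][CH+:2]1`. As drawn, from left to right, this step is a 4 pi electrocyclic ring closure of a pentadienyl cation.

The reactant, `[CH2:1]=[CH:2][C+](Cl)[C:4](=[CH2:6])Cl`, is an open chain of five carbon atoms that carries one positive charge. The drawing places this formal charge on the central carbon of the chain, an atom without a label, which also bears a chlorine atom. On one side of that carbon stands a double bond between C2, which carries one hydrogen, and the methylene end C1. On the other side stands a double bond between C4, which carries a chlorine atom, and the methylene end C6. The two chlorine atoms thus sit on neighbouring carbons, the central carbon and C4. C1 and C6 each carry two hydrogens and are each bonded to one carbon atom.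

The product, `ClC1=[C:4](Cl)[CH2:6][CH2:1][CH+:2]1`, is a cation as well, now with a ring of five carbon atoms. Read around the ring, the atoms run from the chlorine-bearing carbon that was central in the chain to C4, C6, C1 and C2, and from there back to the starting atom. The drawing places a double bond between the two chlorine-bearing carbons and the formal positive charge on C2, which keeps its one hydrogen. C1 and C6 are now neighbouring ring methylene groups, each with its two hydrogens.

Comparing the two drawings gives the changes in bonding. The two chain ends meet: C1-C6 forms, and it is the one new bond of the step. C1-C2 drops to a single bond. C4-C6 drops to a single bond. Both of these connections survive in the ring, and the drawing has nothing break. Each chlorine atom stays on its carbon, and the two drawings hold the same atoms and the same overall charge.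

The new bond joins two carbons that bear hydrogens alone, and their neighbours differ. Next to C6 stands C4 with its chlorine atom; next to C1 stands C2 with its hydrogen.

Energies are electronic, at B3LYP-D3(BJ)/def2-SVP in the gas phase, counted from the minimum at the reactant end of the path; how far a bond has come means the share made of its change in Wiberg bond order between the path's two ends. The barrier comes to 7.2 kcal/mol, the reaction energy to -26.7 kcal/mol. At the saddle point C1-C6 measures 2.31 Å (bond order 0.34). 29%: so far the forming bond has come at the saddle point; over 180 steps of the class, computed alike, the median is 29%, and the middle eight tenths run from 21% to 43%: this step lies inside that span. Up to a reaction energy of -21.1 kcal/mol, their median, these steps make up the more downhill half, with saddle points at a median of 25%; the other half at 38%: in this class the bonds have come less far at the saddle points of the more downhill steps; this step is of the more downhill half. Beside two other classes computed alike, from the most downhill on, each with its median reaction energy and the median of how far the bonds have come at its saddle points: a retro-Diels-Alder loss of dinitrogen from the bicyclic adduct of an azine and an alkene, 214 steps: -35.3 kcal/mol, 39%; this step's class, 180 steps: -21.1 kcal/mol, 29%; a Chugaev elimination, 110 steps: +5.0 kcal/mol, 46%. On a next step of this step's class allow for 14 points to either side of the class's median: eight of ten or more of its steps lie within that; less far the more downhill that next step is.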